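`C[C@@H](C#N)[C@@H:6](C)[OH:7]`

Start with the bonds that have to be made and broken, H6-H7, C6-H6 and O7-H7, and read them off this reaction: `C[C@@H](C#N)[C@@H:6](C)[OH:7]>>C[C@@H](C#N)[C:6](C)=[O:7].[H][H]`. A hydrogen-hydrogen bond forms, a carbon-hydrogen bond breaks, a hydrogen-oxygen bond breaks and a carbon-oxygen single bond becomes a double bond: this pattern the step shares with the other members of its class, steps that start from one molecule, all from two public data sets, all recomputed alike. The sorting looks at the changing bonds and at which of them share an atom, at nothing beyond in the molecule; the members hold up to 9 non-hydrogen atoms. What is the starting molecule? It is a secondary alcohol with a cyano group on the carbon next door. C6 is the alcohol carbon, and you can count four partners on it: O7, H6, a methyl group and that neighbouring carbon, which itself carries a methyl group, a cyano group and a hydrogen. As drawn, C6 is a stereocentre. O7 has two partners, C6 and H7. Where do the departing hydrogens sit? You find H6 on carbon and H7 on oxygen, at the two ends of the C6-O7 bond. C6-H6 breaks, O7-H7 breaks and H6-H7 forms, so both hydrogens leave as one molecule of dihydrogen. At the saddle point C6, O7, H7 and H6 make up a ring of four atoms. C6-O7 rises to a double bond. What do you get on the right, beside the dihydrogen? A ketone, with a new carbonyl group at C6, which now bears O7, its methyl group and the neighbouring carbon, and is a stereocentre no longer. Geometries from B3LYP-D3(BJ)/def2-SVP; on them electronic energies in the gas phase, barriers from the minimum at the reactant end of the path. Between B3LYP-D3(BJ)/def2-SVP and ωB97M-V/def2-TZVP this step's barrier moves by +2.3 kcal/mol: from 85.9 kcal/mol to 88.2 kcal/mol. Eight of ten of the 106 steps of its class computed alike show a move between +1.9 kcal/mol and +5.4 kcal/mol, with a median of +2.6 kcal/mol: this step lies inside that span. The class moves by +2.6 kcal/mol in the median, by less than its allowance; on a single step the median may help or not; for a next step of this class computed alike, add the class's median to its barrier at B3LYP-D3(BJ)/def2-SVP and allow 2.8 kcal/mol either way for the barrier at ωB97M-V/def2-TZVP: eight of ten or more of the counted steps lay inside. Taken as it is, this step's barrier at B3LYP-D3(BJ)/def2-SVP misses the one at ωB97M-V/def2-TZVP by 2.3 kcal/mol; adding the median gives 88.5 kcal/mol and leaves 0.3 kcal/mol: within the allowance. The 106 steps counted include this step.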